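Take `C[O:2][C@@H:4](O)[C@@H:8]1C[O:3]1>>C[O:2][C@@H:8]1C[O:3][C@@H:4]1O`: C4-O3 and C8-O2 have to form, C4-O2 and C8-O3 have to break. Two carbon-oxygen bonds form and two carbon-oxygen bonds break: this pattern the step shares with the other members of its class, steps that start from one molecule, all from two public data sets, all recomputed alike. Membership goes by the changing bonds and by which of them share an atom, not by what else the molecule bears; the largest member has 9 non-hydrogen atoms. The starting molecule holds a three-membered epoxide ring of C8, O3 and an unlabelled methylene carbon, and C8 is also joined to the open-chain carbon C4. C4 carries a hydrogen, a hydroxyl group and a methoxy group, so it is a hemiacetal carbon with two oxygens on it. O2 is the oxygen of that methoxy group and links the methyl group to C4. C8 carries one hydrogen in addition to its two ring bonds and its bond to C4. O3 has two bonds, both in the epoxide ring, one to C8 and one to the methylene carbon. At the saddle point the reacting atoms, C4, O2, C8 and O3, form a ring of four atoms. The product is an oxetane, with a new four-membered ring of C4, C8, O3 and the methylene carbon; C8 now bears the methoxy group, and C4 bears the hydroxyl group and O3. Both barriers are electronic energies in the gas phase, counted from the minimum at the reactant end of the path, on geometries from B3LYP-D3(BJ)/def2-SVP. 70.3 kcal/mol at B3LYP-D3(BJ)/def2-SVP, 75.6 kcal/mol at ωB97M-V/def2-TZVP: this step's barrier moves by +5.3 kcal/mol between the two. The 127 steps of its class computed alike show +3.4 kcal/mol in the median for that change, eight of ten between +0.9 kcal/mol and +5.3 kcal/mol: this step lies at the upper edge of that span. A next step of this class computed alike: its barrier at B3LYP-D3(BJ)/def2-SVP plus the class's median, give or take 2.5 kcal/mol, is what to expect at ωB97M-V/def2-TZVP: it held in eight of ten or more of these steps. If nothing is added, this step's barrier at B3LYP-D3(BJ)/def2-SVP is 5.3 kcal/mol off the one at ωB97M-V/def2-TZVP; once the median is added the distance is 1.9 kcal/mol (the sum: 73.7 kcal/mol): within the allowance. This step is one of the 127 steps counted.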